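Which bonds change in `C[C:9]1=[C:1](Br)[O:2][C:6](=[O:4])[C:7]1=[O:5]>>C[C:9]([C:1](Br)=[O:2])=[C:7]=[O:5].[C-:6]#[O+:4]`, and what does the barrier of this step say for a next step of its class? The step drawn here, read from left to right, is a loss of carbon monoxide from a furan-2,3-dione to an alpha-oxoketene.

Two bonds have to break, O2-C6 and C6-C7, and no bond has to be made between atoms that start apart; every other change is one of bond order between atoms already joined. The reactant is a five-membered ring of C1, O2, C6, C7 and C9. C6 is the lactone carbonyl carbon: it is double-bonded to O4 and joined to the ring oxygen O2 and to C7. C7 is the ketone carbon next to it, double-bonded to O5 and joined to C9. C9 and C1 share the carbon-carbon double bond of the ring. C9 carries the methyl group, and C1 carries the bromine and O2.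

Both breaking bonds end at C6, so C6 departs with O4 and the ring opens. C6-O4 rises to a triple bond, which gives carbon monoxide, `[C-]#[O+]`. The remaining atoms stay joined as one open chain, `C[C:9](=[C:7]=[O:5])[C:1](=[O:2])Br`. O2-C1 rises to a double bond, which makes C1 the carbon of an acid bromide. C9-C1 drops to a single bond. C7-C9 rises to a double bond, which makes C7, with O5 on it, the ketene carbon. The methyl group stays on C9 and the bromine stays on C1.

Barriers from the reactant at its lowest located minimum, in electronic energy, in the gas phase, on geometries optimised at B3LYP-D3(BJ)/def2-SVP. This step's barrier reads 21.6 kcal/mol at B3LYP-D3(BJ)/def2-SVP and 18.1 kcal/mol at B3LYP-D3(BJ)/def2-TZVP, a move by -3.5 kcal/mol. The 219 steps of its class computed alike show -3.4 kcal/mol in the median for that change, eight of ten between -4.3 kcal/mol and -2.9 kcal/mol: this step lies inside that span. Add the class's median to a barrier at B3LYP-D3(BJ)/def2-SVP: in eight of ten or more of these steps the sum lay within 0.9 kcal/mol of the barrier at B3LYP-D3(BJ)/def2-TZVP; on a next step of the class allow for as much. Held against this step: the sum, 18.2 kcal/mol, lies 0.1 kcal/mol from the barrier at B3LYP-D3(BJ)/def2-TZVP, 18.1 kcal/mol: inside the allowance.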